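Trust the drawing and nothing else yet. `O=[C:6]=[C:1](F)F.CC(C)(F)[C:5]#[CH:3]>>CC(C)(F)[C:5]1=[CH:3][C:1](F)(F)[C:6]1=O` On the left, C6 carries the oxygen and has a double bond on each side: one to that oxygen, one to C1. C1 carries two fluorine atoms. In the other molecule, C3 carries the only hydrogen on the triple bond, and C5 carries a carbon that bears two methyl groups and a fluorine. Fluorine stands on both partners: directly on C1, and one carbon away from C5. The right side shows a single molecule with a four-membered ring. The oxygen remains on C6, both fluorines remain on C1, and the hydrogen remains on C3. Two bonds form, C1-C3 and C6-C5. C1-C6 drops to a single bond. C5-C3, triple on the left, is double on the right.

The step drawn here, read from left to right, is a [2+2] cycloaddition of a ketene with an alkyne to a cyclobutenone.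

That drawing fixes the two ends of the path and leaves the stretch between them open. Before any energy is taken at face value, its terms: the setting, unless another is named: electronic energy, B3LYP-D3(BJ)/def2-SVP, the gas phase, with a barrier measured from the complex of the two partners. As for the bonds, bond orders are Wiberg bond orders in the IAO basis.

How high is the barrier on this path? The calculation finds a 7.8 kcal/mol barrier at B3LYP-D3(BJ)/def2-SVP in the gas phase, in electronic energy, above the complex of the two partners. Beside it stands a 10.4 kcal/mol barrier at ωB97M-V/def2-TZVP//B3LYP-D3(BJ)/def2-SVP in the gas phase, in electronic energy, above the complex of the two partners.

Where on the path does that transition state lie? The transition state is reached at 17% of the stretch of the path in which the bonds change. The path runs in two stages through a single transition state, with no minimum between them. How much of the bond change has been made at that point? The two forming bonds have made 21% of their change in bond order at the transition state, on average: by that measure (under 40% early, over 60% late) it is early; where it lies on the way, in per cent of the stretch, is another measure. Which of C1-C3 and C6-C5 has come further there? C6-C5 is further along than C1-C3 at the transition state.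

And along the whole path, do these two bonds change together or one after the other? Along the path C6-C5 changes before C1-C3. Where does each reach the midpoint of its own change? C6-C5 has made half of its change by 23% of the stretch of the path in which the bonds change, and C1-C3 has made half of its change by 65% of that stretch.

Is C6-C5 a real bond yet at a point just beyond the transition state, and where does C1-C3 stand there? The point at 26% of the stretch of the path in which the bonds change has an electronic energy at B3LYP-D3(BJ)/def2-SVP in the gas phase of 5.8 kcal/mol above the complex of the two partners, with 2.70 Å for C1-C3 (bond order 0.20), 1.71 Å for C6-C5 (0.60).

Does C1 ever bind C3, and at what length? The point at 99% of that stretch has an energy of -35.9 kcal/mol, with 1.62 Å for C1-C3 (bond order 0.92), 1.49 Å for C6-C5 (0.96). From the point at 99% of that stretch the energy has 35.6 kcal/mol yet to fall to the minimum at the product end of the path. The step as a whole comes to a -71.5 kcal/mol reaction energy at B3LYP-D3(BJ)/def2-SVP in the gas phase, in electronic energy, between the minima at the two ends of the path.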